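Both paths start from one molecule, `CC(=O)O[C:9]1=[CH:4][C@:5](C)([C:7](C)=O)[CH:8]=[CH:2]1`. It is a five-membered carbon ring with two ring double bonds. C9 and C4 share one of these double bonds, and C8 and C2 share the other. C9 carries the acetoxy group. C5 has no ring double bond and carries a methyl group and an acetyl group, whose carbonyl carbon C7 is the atom bonded to the ring. Both paths break C7-C5: the acetyl group leaves C5 and moves to a ring neighbour, while the methyl group stays on C5.

Which neighbour receives it? C5 has two ring neighbours, C8 and C4. C4 is bonded directly to C9, the acetoxy carbon, and C8 reaches C9 through C2. Each of the two carbons keeps its hydrogen and takes on the acetyl group, and each choice is one path.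

What happens to the ring on the shift to the remote carbon? The reaction as drawn is `CC(=O)O[C:9]1=[CH:4][C@:5](C)([C:7](C)=O)[CH:8]=[CH:2]1>>CC(=O)O[C:9]1=[CH:2][C@@H:8]([C:7](C)=O)[C:5](C)=[CH:4]1`. C7-C8 forms and C5-C4 rises to a double bond. C2-C9 also rises to a double bond, while C8-C2 and C9-C4 drop to single bonds.

And on the shift towards the group? Here the reaction as drawn is `CC(=O)O[C:9]1=[CH:4][C@:5](C)([C:7](C)=O)[CH:8]=[CH:2]1>>CC(=O)O[C:9]1=[CH:2][CH:8]=[C:5](C)[C@H:4]1[C:7](C)=O`. C7-C4 forms and C5-C8 rises to a double bond. C9-C2 rises to a double bond as well, while C4-C9 and C2-C8 drop to single bonds. Both products are again five-membered rings with two ring double bonds, and they differ in where the acetyl group and those double bonds stand.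

Three questions remain open: how far each new bond has come at its saddle point, how high each barrier is, and whether the barriers separate the two paths.

Take the new bonds, for which bond orders are Wiberg bond orders in the IAO basis, at B3LYP-D3(BJ)/def2-SVP. C7-C8 stands at 40% of its change in bond order at the transition state of the shift to the remote carbon path. On the other path, C7-C4 stands at 42% of its change in bond order at the transition state of the shift towards the group path. As for the position of these saddle points along the reaction, the transition state is central in both paths.

How high are the two barriers? What follows is electronic energy at ωB97M-V/def2-TZVP on geometries from B3LYP-D3(BJ)/def2-SVP in the gas phase wherever nothing else is named, with each barrier counted from the reactant at its lowest located minimum. Set side by side, the barrier in electronic energy above the reactant at its lowest located minimum at ωB97M-V/def2-TZVP//B3LYP-D3(BJ)/def2-SVP in the gas phase on the shift towards the group path, 29.5 kcal/mol, and that on the shift to the remote carbon path, 30.1 kcal/mol, are about the same.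

Do these barriers separate the paths? In the calculation, the barrier in electronic energy above the reactant at its lowest located minimum at ωB97M-V/def2-TZVP//B3LYP-D3(BJ)/def2-SVP in the gas phase of the shift to the remote carbon path and that of the shift towards the group path lie 0.6 kcal/mol apart, which counts as about the same. For the verdict, the shift towards the group path and the shift to the remote carbon path lie too close to name a winner.

What sets the two saddle points apart in their bonds? Across the two paths, the two paths are about the same in the mean share of their change in bond order that the two forming and breaking bonds have made, the share of its change in bond order that C7-C5 has made and the synchronicity, all at the transition state. Within the saddle point of one path, the balance of the bond being made and the bond being broken can also be read: at the transition state of the shift to the remote carbon path, C7-C8 is less advanced than C7-C5.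

What do the two products come to, measured against the starting molecule? The reaction energy in electronic energy between the separate, relaxed molecules of the two sides at ωB97M-V/def2-TZVP//B3LYP-D3(BJ)/def2-SVP in the gas phase on the shift towards the group path, -1.7 kcal/mol, and that on the shift to the remote carbon path, -2.5 kcal/mol, are about the same.

And how far does the gap between the barriers hang on the method? The barrier in electronic energy above the reactant at its lowest located minimum at B3LYP-D3(BJ)/def2-SVP in the gas phase on the shift towards the group path, 26.1 kcal/mol, and that on the shift to the remote carbon path, 26.9 kcal/mol, are about the same.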